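What can be read off the drawing before any number is asked for? The reactant `CC(C)(C)O/[CH:9]=[CH:1]\[O:4][CH2:3]/[CH:2]=[CH:6]/C` is a chain in which O4 links two unsaturated parts. On one side stands the pair C9 and C1, joined by a double bond, with a tert-butoxy group on C9 and O4 on C1. On the other side stands the methylene carbon C3, then C2 and C6, joined by a double bond, with a methyl group on C6. The product `CC(C)(C)O[C@@H:9]([C@H:6](C)[CH:2]=[CH2:3])[CH:1]=[O:4]` has an aldehyde at C1 and a terminal vinyl group made of C2 and C3. To get there, C9-C6 forms and O4-C3 breaks. C1-O4 rises to a double bond, and so does C3-C2. C9-C1 drops to a single bond, as does C2-C6. The reacting atoms form a ring of six atoms at the transition state, in the boat shape.

What would somebody say who has only these drawings? The forecaster reasoned that six atoms exchanging bonds around a cycle should do so in one stage. It reasoned that rearrangements of this kind are led by bond breaking, because the ether bond was thought to be the weaker one. The oxygen substituent on C9 was expected to reinforce this, so O4-C3 should change before C9-C6. The forecaster judged that the transition state would be central. For the height, the forecaster argued that the boat should cost extra over a chair, while the oxygen group on C9 should take some of that back. The methyl group on C6 was expected to add a small hindrance.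

Two conventions have to be fixed before the path can be followed. On the energies: unless something else is named, an energy here is an electronic energy at B3LYP-D3(BJ)/def2-SVP in the gas phase, and a barrier is counted from the minimum at the reactant end of the path. On the bonds: the bond orders are of Wiberg's kind, in the IAO basis.

Where do the two key atom pairs stand at the start of the stretch, and what has been paid there? In the calculation, at 1% of the stretch of the path in which the bonds change the electronic energy at B3LYP-D3(BJ)/def2-SVP in the gas phase is 11.9 kcal/mol above the minimum at the reactant end of the path, with C9-C6 at 2.82 Å (bond order 0.02), O4-C3 at 1.52 Å (0.85).

How high is the top? The path passes over a 27.6 kcal/mol barrier in electronic energy above the minimum at the reactant end of the path at B3LYP-D3(BJ)/def2-SVP in the gas phase. A second functional on the same geometries yields a 34.1 kcal/mol barrier in electronic energy above the minimum at the reactant end of the path at ωB97M-V/def2-TZVP//B3LYP-D3(BJ)/def2-SVP in the gas phase. As to the height, the blind forecast of 29.0 kcal/mol for the barrier in electronic energy above the minimum at the reactant end of the path at B3LYP-D3(BJ)/def2-SVP in the gas phase lies 1.4 kcal/mol over the calculated value and counts as a hit.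

Where on the stretch does that top lie? The computed path says that the transition state comes at 41% of the stretch of the path in which the bonds change. The blind forecast that the transition state would be central holds: judged by how far the bond changes have come, the transition state is central.

The next thing to look at is the place just past the top, where both distances and both bond orders can be set side by side. There, at 49% of the stretch of the path in which the bonds change the electronic energy at B3LYP-D3(BJ)/def2-SVP in the gas phase is 27.1 kcal/mol above the minimum at the reactant end of the path, with C9-C6 at 2.42 Å (bond order 0.32), O4-C3 at 2.23 Å (0.20).

Which of the two bonds moves when? For the breaking bond, O4-C3 reaches half of its change at 28% of the stretch of the path in which the bonds change. For the forming bond, C9-C6 reaches half of its change at 63% of that stretch. The sequence: the blind forecast that O4-C3 would change before C9-C6 along the path holds: along the path C9-C6 lags behind O4-C3.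

Does anything interrupt the course between the two ends? On the number of stages, the forecast that the path would run in one stage holds: the path runs in one stage.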